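`C[Si-:6](C)[S@H+:1]CCc1ccc(Cl)cc1>>C[SiH:6](C)[S:1]CCc1ccc(Cl)cc1`

`C[Si-:6](C)[S@@H+:1]CCc1cc(F)cc(F)c1>>C[SiH:6](C)[S:1]CCc1cc(F)cc(F)c1`

Each of the two reactions drawn here, read from left to right, is a shift of a hydrogen from sulfur to silicon in the Lewis adduct of a silylene with a single thiol molecule, the second half of the insertion into the S-H bond, computed in the gas phase.

Both reactions share one reacting core. In each reactant, Si6 bears two methyl groups and a formal negative charge and is bonded to S1, which bears a formal positive charge, H1 and a chain of two methylene groups ending at a benzene ring. In the 4-chlorophenyl member and the 3,5-difluorophenyl member alike, S1-H1 breaks and Si6-H1 forms, and H1 passes from sulfur to silicon. The Si6-S1 link stands in reactant and product as drawn, and the methyl groups and the chain stay in place. The one change lies on the ring. The 4-chlorophenyl member has a single chlorine on the ring carbon opposite the chain; the 3,5-difluorophenyl member has two fluorines, on the two ring carbons flanking that opposite position. Each halogen sits on neither Si6 nor S1, nor on an atom next to them: the two methylene groups and ring carbons lie between. Each product is a neutral silane with no formal charges: Si6 carries two methyl groups, the former H1 and S1, and S1 is joined to Si6 and to the chain, which keeps the ring with its chlorine or its two fluorines.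

Either member's barrier starts from the reactant at its lowest located minimum; at 1.0 kcal/mol or less a gap counts as too close to call; each structure is the one optimised in the gas phase, with the solvent model added by a single-point calculation; every barrier below is an electronic energy at B3LYP-D3(BJ)/def2-SVP.

The 4-chlorophenyl member's barrier stands at 9.6 kcal/mol and the 3,5-difluorophenyl member's at 8.4 kcal/mol in the gas phase; the gap is 1.2 kcal/mol, and the lower barrier is the 3,5-difluorophenyl member's.

The barriers in a conductor-like polarizable continuum model of toluene are 11.2 kcal/mol for the 4-chlorophenyl member and 10.0 kcal/mol for the 3,5-difluorophenyl member: the two lie 1.2 kcal/mol apart, and the 3,5-difluorophenyl member has the lower barrier.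

Set against the gas phase, the conductor-like model of toluene moves the 4-chlorophenyl member's barrier by +1.6 kcal/mol and the 3,5-difluorophenyl member's by +1.6 kcal/mol: taken as the 3,5-difluorophenyl member's barrier less the 4-chlorophenyl member's, the gap is -1.2 kcal/mol before the change and after, the same to the tenth.

With 123 pairs of 117 reactions of this class counted, a single barrier moves by a median of 2.1 kcal/mol, the gap of a pair by a median of 0.2 kcal/mol, signs left aside; eight of ten gaps stay within 0.4 kcal/mol; of the 50 pairs with a called gap in the gas phase the order is the same in the conductor-like model of toluene for 43, the other way round for none and too close to call for 7; this pair is among those counted.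

Turning to a further pair of the class, the estimate of the gap in the conductor-like model of toluene is the gap in the gas phase, to within 0.4 kcal/mol in eight cases of ten; a barrier by itself moves by 2.1 kcal/mol in the median, at least twice as far as a gap (0.2 kcal/mol); the 0.4 kcal/mol comes from the spread of the gaps' moves and says nothing of the error of the continuum model.

Worked on this pair: a move of 0.0 kcal/mol, within the allowance of 0.4 kcal/mol; the order of the two holds, with the 3,5-difluorophenyl member the lower in the gas phase as in the conductor-like model of toluene.

How often such an estimate holds was counted on some computed cases of the class; for further cases it may hold less often.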